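`N/[CH:2]=[C:8](\O)[N:3]=[CH2:5]`

Which bonds have to be made and broken between C2, C5, C8 and N3 in `N/[CH:2]=[C:8](\O)[N:3]=[CH2:5]>>N[CH:2]1[CH2:5][N:3]=[C:8]1O`? A carbon-carbon bond forms, a carbon-nitrogen single bond becomes a double bond, a carbon-carbon double bond becomes a single bond and a carbon-nitrogen double bond becomes a single bond: this step and the other members of its class, steps that start from one molecule, taken from a public data set and computed anew, share this pattern of bonds. The sorting looks at the changing bonds and at which of them share an atom, at nothing beyond in the molecule; the members hold up to 10 non-hydrogen atoms.

What is the reactant? It is an open chain that holds no ring. C2 carries an amino group and one hydrogen, and a double bond joins it to C8. C8 carries a hydroxyl group, and a single bond joins it to N3. N3 carries no hydrogen, and a double bond joins it to C5, a methylene end with two hydrogens.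

Which atoms have to meet? C2 and C5 stand three bonds apart along the chain, through C8 and N3. C2-C5 forms. C2-C8 drops to a single bond, C5-N3 drops to a single bond, and C8-N3 rises to a double bond. At the saddle point the reacting atoms form a ring of four atoms.

What is new in the product? It is a ring of four atoms, closed by the new carbon-carbon bond. C2 now bears the amino group and one hydrogen beside its two ring bonds, C5 has become a ring methylene, and C8 bears the hydroxyl group.

On geometries from B3LYP-D3(BJ)/def2-SVP throughout: electronic energies in the gas phase, with barriers from the minimum at the reactant end of the path. At B3LYP-D3(BJ)/def2-SVP this step's barrier is 29.3 kcal/mol, at ωB97M-V/def2-TZVP 28.0 kcal/mol: a move by -1.3 kcal/mol. The 289 steps of its class computed alike show -0.8 kcal/mol in the median for that change, eight of ten between -3.4 kcal/mol and +0.7 kcal/mol: this step lies inside that span. Here the allowance outweighs the class's median move, -0.8 kcal/mol; the barrier at ωB97M-V/def2-TZVP of a next step computed alike is estimated by its barrier at B3LYP-D3(BJ)/def2-SVP with the class's median added, give or take 2.6 kcal/mol: in the class itself that held for eight of ten or more of the steps. Two distances for this step: 1.3 kcal/mol between its barriers at B3LYP-D3(BJ)/def2-SVP and at ωB97M-V/def2-TZVP as they stand, 0.5 kcal/mol once the median is added (28.5 kcal/mol): the latter is within the allowance. This step belongs to the 289 steps counted.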